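Which bonds have to be made and broken in `[Cl:1][C:9][Cl:3].CN(C)C(=O)[C:4]#[C:8]c1ccccc1>>CN(C)C(=O)[C:4]1=[C:8](c2ccccc2)[C@@:9]1([Cl:1])[Cl:3]`, and what do I make of the number computed for this step?

Nothing drawn has to break; two bonds have to be made, C9-C4 and C9-C8. As drawn, from left to right, this step is an addition of a singlet carbene to an alkyne (a cyclopropene forms).

Take the left side molecule by molecule. The first reactant is dichlorocarbene, `[Cl:1][C:9][Cl:3]`: a neutral carbon, C9, bonded to the two chlorine atoms Cl1 and Cl3 and to nothing else. The second reactant, `CN(C)C(=O)[C:4]#[C:8]c1ccccc1`, is an alkyne whose triple bond runs between C4 and C8. C4 carries the carbonyl carbon of a dimethylamide group, whose nitrogen holds two methyl groups. C8 carries a phenyl ring. Each alkyne carbon has a substituent, and neither bears a hydrogen atom.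

Now the right side, where a single molecule stands: `CN(C)C(=O)[C:4]1=[C:8](c2ccccc2)[C:9]1([Cl:1])[Cl:3]`. It is a cyclopropene, with a three-membered ring. The atoms of that ring are C4, C8 and C9. C9 is bonded to both alkyne carbons of the left side, and its four neighbours are C4, C8, Cl1 and Cl3. C4-C8, a triple bond on the left, drops to a double bond on the right. Both chlorine atoms stand on C9, the ring atom that has single bonds alone.

The energies are electronic, in the gas phase; each reaction energy is taken between the separate, relaxed molecules of the two sides; the two levels differ in how the energy is computed, not in the structures: the geometries are those of B3LYP-D3(BJ)/def2-SVP. At B3LYP/def2-SVP this step's reaction energy is -69.6 kcal/mol; at B3LYP-D3(BJ)/def2-SVP it is -78.1 kcal/mol: a shift of -8.5 kcal/mol. In this class, with 239 steps counted, the same change of level shifts the reaction energy by -4.7 kcal/mol in the median, by -7.8 kcal/mol to -3.3 kcal/mol in eight of ten; this step is among those counted and lies under that span. With a further step of this class in hand, take 4.7 kcal/mol off its reaction energy at B3LYP/def2-SVP to estimate the one at B3LYP-D3(BJ)/def2-SVP, give or take 3.1 kcal/mol (how far that span reaches from its median); what the margin covers is the shift's spread among the counted steps, not the error of either level. Worked on this step, -69.6 kcal/mol less 4.7 kcal/mol makes -74.3 kcal/mol, where B3LYP-D3(BJ)/def2-SVP gives -78.1 kcal/mol, a gap of 3.8 kcal/mol, outside the margin. This step's reaction energy is better taken from ωB97M-V/def2-TZVP, which on the same geometries gives -71.5 kcal/mol.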